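Which bonds have to be made and broken in `COC(=O)C[C:5]#[N+:9][N-:3][CH:2]=[CH2:6]>>COC(=O)C[C:5]1=[N:9][N:3]=[CH:2][CH2:6]1`, and what barrier does this step have?

The step drawn here, read from left to right, is a 1,5-electrocyclisation of an N-vinyl nitrile imine.

The one bond to be made is C5-C6, between the two ends of the reacting chain. No bond is broken outright as drawn: no atom leaves, and every heavy atom of the reactant stands in the product. The other changes are changes of bond order along the chain. C5-N9 is drawn as a triple bond in the reactant and as a double bond in the product. N3-C2 rises to a double bond. C2-C6 drops to a single bond. N3-N9 is drawn as a single bond on both sides of the arrow.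

The reactant is an open chain of five atoms in the sequence C5, N9, N3, C2, C6. C5 has two neighbours: N9 through the triple bond, and a methylene carbon outside the chain, which carries the methyl ester group. N9 bears the formal positive charge and N3 the formal negative charge; N3 is bonded to N9 and C2 and has no hydrogen. C2 carries one hydrogen, and C6 is the terminal methylene of the vinyl group, with two hydrogens. The ester group and its methylene are attached to the chain at C5 alone, and none of their bonds is among those that change.

The product is a five-membered ring with no formal charges, closed by the new bond C5-C6. It holds two nitrogens side by side, C5 keeps the methylene that carries the ester group, and C6 is now a ring methylene between C5 and C2.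

The geometries come from B3LYP-D3(BJ)/def2-SVP; the barriers, electronic energies in the gas phase, count from the reactant at its lowest located minimum. -1.4 kcal/mol: by so much this step's barrier moves from B3LYP/def2-SVP, 18.2 kcal/mol, to B3LYP-D3(BJ)/def2-SVP, 16.8 kcal/mol. Among the 100 steps of its class computed alike the median move is -1.5 kcal/mol; between -2.0 kcal/mol and -0.7 kcal/mol lie eight of ten: this step lies inside that span. In eight of ten or more of these steps the class's median, added to the barrier at B3LYP/def2-SVP, gave the barrier at B3LYP-D3(BJ)/def2-SVP to within 0.8 kcal/mol: on a next step of the class computed alike allow for that much. On this step itself 18.2 kcal/mol with the median added gives 16.7 kcal/mol, 0.1 kcal/mol from the 16.8 kcal/mol at B3LYP-D3(BJ)/def2-SVP: within that allowance; taken as it is, the barrier at B3LYP/def2-SVP misses that at B3LYP-D3(BJ)/def2-SVP by 1.4 kcal/mol; this step is itself among the 100 steps counted.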